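`C[Si](C)(C)Oc1cc[c:6](-[c:3]2[n:9][o:4][c:8](=O)[o:2]2)o1`

A: The reactant holds a five-membered ring with a carbonyl group on it, and a furan ring sits on that ring. N9 and O2 flank C3, O4 stands between N9 and C8, and C8 carries the carbonyl oxygen.

B: And what does C3 hold outside the ring?

A: C6 of the furan. The other carbon next to the furan oxygen bears the trimethylsilyloxy group. The step runs `C[Si](C)(C)Oc1cc[c:6](-[c:3]2[n:9][o:4][c:8](=O)[o:2]2)o1>>C[Si](C)(C)Oc1cc[c:6]([N:9]=[C:3]=[O:2])o1.O=[C:8]=[O:4]`.

As drawn, from left to right, this step is a loss of carbon dioxide from a dioxazolone to an isocyanate (the Lossen type).

B: Which bonds are at stake?

A: C6-N9 forms, while C6-C3, N9-O4 and C8-O2 break.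

B: What would one expect from the structures alone?

A: The forecaster reasoned that a single bond between two electronegative atoms would be the weakest link and that N9-O4 would stretch first. The forecaster thought that C6 would be a good migrating group and that its shift should trail the cleavage of N9-O4. The forecaster assumed that the furan ring on C3 would move only once N9 had lost O4. The forecaster pictured a path in two stages: the loss of carbon dioxide, then the shift of the furan ring. The transition state should then lie central in the reorganisation of the bonds with N9-O4 largely broken and the shift of C6 still ahead. The forecaster expected the forming carbon dioxide to give only partial compensation for breaking N9-O4 and C8-O2.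

B: Then to the calculation. What are its terms?

A: Here the level is B3LYP-D3(BJ)/def2-SVP in the gas phase, energies are told in electronic energy and a barrier is measured from the minimum at the reactant end of the path, save where something else is named. By bond order is meant the Wiberg bond order in the IAO basis.

B: Where do N9-O4 and C8-O2 stand in the stretch where the bonds change?

A: 24% into the stretch of the path in which the bonds change, the electronic energy at B3LYP-D3(BJ)/def2-SVP in the gas phase stands at 36.8 kcal/mol above the minimum at the reactant end of the path; C6-N9 is 2.08 Å long (bond order 0.23), C6-C3 is 1.47 Å long (0.93), N9-O4 is 1.95 Å long (0.39), C8-O2 is 1.80 Å long (0.43).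

B: Where does the transition state lie?

A: The transition state lies at 27% of the stretch of the path in which the bonds change. The blind forecast that the transition state would be central holds: early or late is judged here by the bond orders: on average the four forming and breaking bonds have come 42% of their way at the transition state (early under 40%, late over 60%), which makes it central; the place on the way, in per cent of the stretch, is a second measure.

B: And the sequence of N9-O4 and C6-C3?

A: The blind forecast that N9-O4 would change before C6-C3 along the path holds: along the path C6-C3 lags behind N9-O4. N9-O4 is half changed at 20% of the stretch of the path in which the bonds change. C6-C3 is half changed at 68% of that stretch.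

B: What about the shape of the profile?

A: The blind forecast that the path would run in two stages does not hold: the path runs in one stage.

B: How high is the barrier?

A: The calculation gives a barrier of 41.2 kcal/mol at ωB97M-V/def2-TZVP//B3LYP-D3(BJ)/def2-SVP in the gas phase, in electronic energy, above the minimum at the reactant end of the path. The path itself has a barrier of 37.0 kcal/mol at B3LYP-D3(BJ)/def2-SVP in the gas phase, in electronic energy, above the minimum at the reactant end of the path. The blind forecast of 32.0 kcal/mol for the barrier in electronic energy above the minimum at the reactant end of the path at B3LYP-D3(BJ)/def2-SVP in the gas phase was 5.0 kcal/mol too low.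

B: And C6-N9 and C6-C3 near the close of the stretch?

A: 98% into the stretch of the path in which the bonds change, the electronic energy at B3LYP-D3(BJ)/def2-SVP in the gas phase stands at 18.4 kcal/mol below the minimum at the reactant end of the path; C6-N9 is 1.42 Å long (bond order 0.96), C6-C3 is 2.02 Å long (0.10), N9-O4 is 2.78 Å long (0.00), C8-O2 is 2.59 Å long (0.01). The point at 98% of that stretch is not the path's end: its energy stands 26.9 kcal/mol above the minimum at the product end of the path. The step has a reaction energy of -45.3 kcal/mol at B3LYP-D3(BJ)/def2-SVP in the gas phase, in electronic energy, between the minima at the two ends of the path.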